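What barrier and what transition state does the step `COC(=O)C[N+:8](=[CH2:4])[O-:5].FC(F)(F)C(F)(F)[CH:9]=[CH2:6]>>COC(=O)C[N:8]1[CH2:4][C@H:9](C(F)(F)C(F)(F)F)[CH2:6][O:5]1` have? The forecaster could see the two structures, the bonds that change, the level, the medium and what was asked, and the numbers of the calculation stayed hidden from it. As drawn, from left to right, this step is a 1,3-dipolar cycloaddition of a nitrone to an alkene. Partner A is `[CH2:4]=[N+:8]([O-:5])CC(=O)OC`, which bears C4, O5 and N8, and partner B is `[CH2:6]=[CH:9]C(F)(F)C(F)(F)F`, which bears C6 and C9. In partner A, N8 carries a double bond to the methylene carbon C4, a formally negative oxygen O5 and a methylene group that leads on to the methyl ester. In partner B, C6 is the terminal carbon of the double bond and C9 carries the pentafluoroethyl group. Two bonds form, C4-C9 and O5-C6, and the atoms N8, C4, C9, C6 and O5 close a ring of five atoms. C4-N8 drops to a single bond, and C9-C6 drops to a single bond.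

The forecaster reasoned that the pentafluoroethyl group would lower the orbitals of partner B, so that the main interaction should run from the highest occupied orbital of partner A to the lowest unoccupied orbital of partner B. It expected the ester-bearing methylene on N8 to temper partner A slightly. The forecaster expected the group on C9 to push the barrier above that of a plain alkene. The forecaster argued that C4-C9 would be the shorter forming bond because it would form to the carbon bearing the group. It reasoned that O5-C6 should stay longer because the remote group would give C6 little activation, a premise that is probably mistaken, as a perfluoroalkyl group tends to make the far carbon the more electrophilic end of an alkene. Both bonds should remain extended relative to the product, and the forecaster concluded that the transition state would be central.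

The optimised transition state has a C4-C9 distance of 2.23 Å at the transition state. The forecast of 2.18 Å for C4-C9 was 0.05 Å too short, which counts as a hit. The oxygen-carbon bond comes with an O5-C6 distance of 2.04 Å. The forecast of 2.32 Å for O5-C6 was 0.28 Å too long. The closed ring has a C4-C9 distance of 1.56 Å at the product end of the path and an O5-C6 distance of 1.43 Å.

Charges are IAO charges and bond orders are Wiberg bond orders in the IAO basis, at B3LYP-D3(BJ)/def2-SVP. The forming bonds stand with C4-C9 with a bond order of 0.35 at the transition state and O5-C6 with a bond order of 0.39. Elsewhere in the ring stand C4-N8 with a bond order of 1.40, C9-C6 with a bond order of 1.50 and N8-O5 with a bond order of 1.20. C4-C9 has made 35% of its change in bond order, and O5-C6 has made 38% of its change in bond order. The two forming bonds have made 36% of their change in bond order on average. The calculation adds a synchronicity of 0.96 at the transition state. Along the path the bonds change in one stage, and at the transition state, O5-C6 and C4-C9 are about equally far along. The blind forecast that the transition state would be central does not hold: the transition state is early.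

Charge has moved between the partners by this point. Partner A has given up 0.07 e of charge at the transition state, and partner B has taken up 0.07 e of charge at the transition state. Within partner A, O5 carries -0.51 e on O5 at the reactant end of the path and then -0.42 e on O5 at the transition state. C4 carries -0.25 e on C4 at the reactant end of the path and then -0.18 e on C4 at the transition state. For the orbitals of the separate partners, the gap from the HOMO of partner B to the LUMO of partner A at B3LYP-D3(BJ)/def2-SVP, 7.7 eV, is larger than the gap from the HOMO of partner A to the LUMO of partner B at B3LYP-D3(BJ)/def2-SVP, 5.1 eV.

For the energies, the level is PBE0-D3(BJ)/def2-TZVP//B3LYP-D3(BJ)/def2-SVP in the gas phase, the energies are given in electronic energy and a barrier is counted from the complex of the two partners, unless something else is named. Deforming the partners into their shape at the saddle point has a price, and the electronic distortion energy of partner A at B3LYP-D3(BJ)/def2-SVP in the gas phase, 12.9 kcal/mol, is larger than that of partner B, 8.9 kcal/mol. Opposite these costs stands an electronic interaction energy of -22.2 kcal/mol between the two distorted partners at the transition state at B3LYP-D3(BJ)/def2-SVP in the gas phase. Across the whole step the calculation gives a reaction energy that comes to -32.8 kcal/mol between the minima at the two ends of the path, in electronic energy at PBE0-D3(BJ)/def2-TZVP//B3LYP-D3(BJ)/def2-SVP in the gas phase. The climb itself comes to a barrier of 8.9 kcal/mol above the complex of the two partners, in electronic energy at PBE0-D3(BJ)/def2-TZVP//B3LYP-D3(BJ)/def2-SVP in the gas phase. The blind forecast of 15.5 kcal/mol for the barrier in electronic energy above the complex of the two partners at PBE0-D3(BJ)/def2-TZVP//B3LYP-D3(BJ)/def2-SVP in the gas phase was 6.6 kcal/mol too high.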